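What has to change in `C/[CH:2]=[CH:4]\[CH3:1].C/[CH:3]=[N:8]/O>>C[CH:2]([CH:4]=[CH2:1])[CH:3](C)[NH:8]O`, and what does the barrier of this step come to?

Its class: steps of two public data sets, computed anew, in which bonds between the same elements form, break and change their order in the same pattern.

Two bonds have to form here, C3-C2 and N8-H1, and one has to break, C1-H1. Let us place those atoms on the two molecules. One molecule is a four-carbon alkene, drawn with its two methyl groups cis across the double bond between C2 and C4. C2 carries one hydrogen and an unlabelled methyl group. C4 carries one hydrogen and C1, the carbon of the other methyl group, and H1 is one of the three hydrogens on C1. The other molecule is the oxime of acetaldehyde, with a double bond between C3 and N8. C3 carries one hydrogen and a methyl group, and N8 carries a hydroxyl group, drawn on the side opposite that methyl group. Both molecules are neutral, and no atom in them bears a formal charge.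

H1 travels from C1 to N8 in the same step in which C2 joins C3. Three bonds change their order as well: C4-C2 drops to a single bond, C1-C4 rises to a double bond, and C3-N8 drops to a single bond. At the saddle point, the reacting atoms form a ring of six atoms: C2, C3, N8, H1, C1 and C4.

The product is one open-chain molecule. The new C3-C2 bond links the two carbon skeletons, N8 now bears the former H1 and its hydroxyl group, and C2 now bears a vinyl group made of C4 and C1.

Geometries from B3LYP-D3(BJ)/def2-SVP; on them electronic energies in the gas phase, barriers from the separated molecules.

Between B3LYP/def2-SVP and B3LYP-D3(BJ)/def2-SVP this step's barrier moves by -8.4 kcal/mol: from 38.7 kcal/mol to 30.3 kcal/mol.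

Eight of ten of the 52 steps of its class computed alike show a move between -8.7 kcal/mol and -5.7 kcal/mol, with a median of -6.9 kcal/mol: this step lies inside that span.

For a next step of this class computed alike: add the class's median to the barrier at B3LYP/def2-SVP and allow for 1.8 kcal/mol: in eight of ten or more of these steps the sum lay that near the barrier at B3LYP-D3(BJ)/def2-SVP.

For this step the sum is 31.8 kcal/mol and the barrier at B3LYP-D3(BJ)/def2-SVP 30.3 kcal/mol: 1.5 kcal/mol apart, within the allowance; taken as it is, the barrier at B3LYP/def2-SVP misses that at B3LYP-D3(BJ)/def2-SVP by 8.4 kcal/mol; this step is itself among the 52 steps counted.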